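To see which bonds have to be made and broken, and to name them by their atom labels, start from the reaction as drawn: `C[Si](C)(C)O[CH2:5][CH2:1][O:3][CH:8]=[O:4]>>C[Si](C)(C)O[CH:5]=[CH2:1].[O:3]=[CH:8][OH:4]`. The step drawn here, read from left to right, is an ester pyrolysis (syn elimination of an acid from a carboxylic or carbonic ester).

Take the molecules in turn. What goes in? On the left stands `C[Si](C)(C)O[CH2:5][CH2:1][O:3][CH:8]=[O:4]`, a two-carbon chain with an oxygen on each carbon: the oxygen on C5 carries a trimethylsilyl group, and O3 on C1 belongs to a formate ester. What comes out? On the right stand `C=CO[Si](C)(C)C`, trimethylsilyl vinyl ether, and `O=CO`, formic acid.

Which bond is new? H5-O4 forms, and it is the one bond that forms in this step. Which bonds are lost? H5-C5 breaks and C1-O3 breaks. Hydrogen H5 thus passes from the carbon C5 to the oxygen O4, and the formate part leaves C1 through O3.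

What becomes of the bonds that stay? C5-C1 rises to a double bond, the carbon-carbon double bond of the vinyl ether. O3-C8 rises to a double bond and C8-O4 drops to a single bond. The two oxygens on C8 trade places in this way: on the left O4 is the carbonyl oxygen and O3 the ester oxygen, on the right O3 is the carbonyl oxygen and O4 the hydroxyl oxygen.

What sits on the reacting atoms? C5 bears the trimethylsilyloxy group, H5 and one further hydrogen. C1 bears O3 and two hydrogens, and it ends up as the methylene end of the vinyl ether. C8 bears its two oxygens and one hydrogen, the formyl hydrogen. The silicon carries three methyl groups, and no bond of the trimethylsilyloxy group forms or breaks in this step.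

And at the saddle point? There the reacting atoms form a ring of six atoms: H5, C5, C1, O3, C8 and O4. Each link of that ring is a bond that changes: H5-C5, C5-C1, C1-O3, O3-C8, C8-O4 and H5-O4.

Energies are electronic, at B3LYP-D3(BJ)/def2-SVP in the gas phase, counted from the minimum at the reactant end of the path; how far a bond has come means the share made of its change in Wiberg bond order between the path's two ends. This step's barrier is 52.1 kcal/mol and its reaction energy +6.7 kcal/mol. At the saddle point H5-O4 measures 1.36 Å (bond order 0.32), H5-C5 measures 1.29 Å (bond order 0.49) and C1-O3 measures 2.04 Å (bond order 0.35). At the saddle point the three forming and breaking bonds have come 51% of their way on the mean; its class, 208 steps computed alike, has a median of 53%, with eight of ten from 50% to 55%: this step lies at the lower edge of that span, within a point of its end. Cut in two at their median reaction energy, +8.8 kcal/mol, these steps stand so: the less uphill half has its saddle points at a median of 52%, the other half at 53%: within a point of each other: in this class the two halves do not part; this step is of the less uphill half. Beside two other classes computed alike, from the most downhill on, each with its median reaction energy and the median of how far the bonds have come at its saddle points: 88 steps of the kind an allylboration of an aldehyde: -35.9 kcal/mol, 38%; 337 steps of the kind a retro-Diels-Alder loss of dinitrogen from a 3,6-dihydropyridazine to a diene: -31.5 kcal/mol, 39%; this step's own class, 208 steps: +8.8 kcal/mol, 53%. Within 3 points of the median of this step's class: there lie eight of ten or more of its steps, and so much a next step of the class has to allow for.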